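`COC(=O)C[C:6]1=[C:9](OC)[C@H:1]2CC[C@@H:4]1[C:5]2=[O:2]`

Notes on the bridged ketone, starting from what sits on the reacting atoms. C5 is the carbonyl carbon, double-bonded to O2, and it forms a one-atom bridge between C1 and C4. C1 and C4 are the two bridgeheads, and each carries one hydrogen. A second bridge between them is the double bond C9-C6: C9, the neighbour of C1, bears a methoxy group, and C6, the neighbour of C4, bears a methylene group that leads on to the methyl ester. The third bridge is two plain methylene groups. The two bridgeheads therefore differ as drawn, with the methoxy group on the alkene neighbour of one and the ester side chain on the alkene neighbour of the other.

The step as drawn: `COC(=O)C[C:6]1=[C:9](OC)[C@H:1]2CC[C@@H:4]1[C:5]2=[O:2]>>COC(=O)C[C:6]1=[CH:4]CC[CH:1]=[C:9]1OC.[C-:5]#[O+:2]`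

The step drawn here, read from left to right, is a cheletropic loss of carbon monoxide from a cyclic ketone to a diene.

Reading the two sides against each other, C1-C5 and C4-C5 are the two bonds that break, and C5 leaves with O2 as carbon monoxide. In the ring that remains, C1-C9 rises to a double bond, C6-C4 rises to a double bond, and C9-C6 drops to a single bond; in the carbon monoxide, C5-O2 rises to a triple bond. The organic product has one ring of six carbons carrying two double bonds, with the methoxy group and the ester side chain still in place.

Conventions for everything below: what follows is electronic energy at B3LYP-D3(BJ)/def2-SVP in the gas phase, with each barrier counted from the minimum at the reactant end of the path, wherever nothing else is named. Charges are IAO charges and bond orders are Wiberg bond orders in the IAO basis.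

Three things stay open from the drawing alone. Where does the transition state lie? The transition state comes at 47% of the stretch of the path in which the bonds change. Now read C1-C5 and C4-C5 at that same point: 47% into the stretch of the path in which the bonds change, the electronic energy at B3LYP-D3(BJ)/def2-SVP in the gas phase stands at 31.8 kcal/mol above the minimum at the reactant end of the path; C1-C5 is 2.12 Å long (bond order 0.39), C4-C5 is 2.04 Å long (0.43).

How high is that climb? The step has a barrier that comes to 31.8 kcal/mol above the minimum at the reactant end of the path, in electronic energy at B3LYP-D3(BJ)/def2-SVP in the gas phase. Beside it stands a barrier that comes to 36.3 kcal/mol above the minimum at the reactant end of the path, in electronic energy at ωB97M-V/def2-TZVP//B3LYP-D3(BJ)/def2-SVP in the gas phase.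

Is the transition state early, central or late? Early or late is judged here by the bond orders: on average the two breaking bonds have come 56% of their way at the transition state (early under 40%, late over 60%), which makes it central; the place on the way, in per cent of the stretch, is a second measure. The path runs in one stage.

On the other side of the saddle point, read C1-C5 and C4-C5 again: 98% into the stretch of the path in which the bonds change, the electronic energy at B3LYP-D3(BJ)/def2-SVP in the gas phase stands at 15.3 kcal/mol above the minimum at the reactant end of the path; C1-C5 is 2.65 Å long (bond order 0.06), C4-C5 is 2.62 Å long (0.05).

The path goes on beyond the point at 98% of that stretch: the energy there is still 11.1 kcal/mol above the minimum at the product end of the path. For the whole step the calculation finds a reaction energy of 4.2 kcal/mol between the minima at the two ends of the path, in electronic energy at B3LYP-D3(BJ)/def2-SVP in the gas phase.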